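Notes to self on the ring opening of `C[C@H]1CN=CO1` to `C[C-]=[O+]/C=N\C`; labelled, the step is `C[C@@H:2]1[O:1]C=N[CH2:5]1>>C[C-:2]=[O+:1]/C=N\[CH3:5]`.

Start with what sits where. The reactant is a five-membered ring. C2 carries a methyl group and the hydrogen H2, and it is bonded to the ring oxygen O1 on one side and to the ring methylene C5 on the other. C5 is bonded to the ring nitrogen, which is doubly bonded to the carbon that also holds O1. In the product the ring is open. C2-C5 breaks, C2-H2 breaks and C5-H2 forms, so C5 ends up as a methyl group on nitrogen. C2 keeps only its methyl group and O1, and it is drawn with a negative formal charge next to a positive O1. C2, C5 and H2 are the three reacting atoms, and they make up a three-membered ring at the transition state.

Now what one would expect from the structures alone. The forecaster reasoned from the reverse direction, where the divalent carbon would insert into a carbon-hydrogen bond of the methyl group on nitrogen. It reasoned that such an insertion should need only a small activation, with the hydrogen bridging while the carbon-carbon distance would still be long. For the forward direction the forecaster concluded that the transition state should sit close to the product side. The forecaster thought that the carbon-carbon bond would change before the hydrogen leaves C2. It expected the forward barrier to be the reaction energy plus a small extra. The forecaster judged that the cost of cleaving the ring bond and leaving a divalent carbon should be offset only by conjugation in the open chain. The forecaster argued that the two events would be out of step, so that the path should show two distinguishable stages through its one transition state.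

Conventions before any number: the level is B3LYP-D3(BJ)/def2-SVP in the gas phase and the energies are given in electronic energy, unless something else is named; a barrier is counted from the minimum at the reactant end of the path. Also, bond orders are Wiberg bond orders in the IAO basis.

Walking along the path from the reactant end, the thing to look at is the triangle C2, C5, H2: how long is the ring bond, and where is the hydrogen? The calculation gives an intermediate view on the climb: 26% into the stretch of the path in which the bonds change, the electronic energy at B3LYP-D3(BJ)/def2-SVP in the gas phase stands at 67.5 kcal/mol above the minimum at the reactant end of the path; C5-H2 is 1.98 Å long (bond order 0.03), C2-H2 is 1.09 Å long (0.90), C2-C5 is 2.27 Å long (0.70).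

Where is the top? According to the calculation, the transition state lies at 53% of the stretch of the path in which the bonds change. On the position: the blind forecast that the transition state would be late does not hold: judged by how far the bond changes have come, the transition state is central.

How high is it? The calculation gives an 84.4 kcal/mol barrier in electronic energy above the minimum at the reactant end of the path at B3LYP-D3(BJ)/def2-SVP in the gas phase. A single-point energy on the same geometry gives an 89.4 kcal/mol barrier in electronic energy above the minimum at the reactant end of the path at ωB97M-V/def2-TZVP//B3LYP-D3(BJ)/def2-SVP in the gas phase. On the height: the blind forecast of 72.0 kcal/mol for the barrier in electronic energy above the minimum at the reactant end of the path at B3LYP-D3(BJ)/def2-SVP in the gas phase came out 12.4 kcal/mol too low.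

Past the top, look again at the same triangle, now asking which carbon holds H2 and what is left between the two carbons. In the calculation, 75% into the stretch of the path in which the bonds change, the electronic energy at B3LYP-D3(BJ)/def2-SVP in the gas phase stands at 82.5 kcal/mol above the minimum at the reactant end of the path; C5-H2 is 1.15 Å long (bond order 0.79), C2-H2 is 1.71 Å long (0.16), C2-C5 is 2.59 Å long (0.13).

What about the sequence of the bond changes? For the ring bond, C2-C5 reaches half of its change at 44% of the stretch of the path in which the bonds change. For the hydrogen on its old carbon, C2-H2 reaches half of its change at 51% of that stretch. On the sequence: the blind forecast that C2-C5 would change before C2-H2 along the path has the numbers leaning its way: they put C2-C5 ahead, though not by enough on every measure for a firm call.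

Last question for these notes: how many stages does the path have? On that: the forecast that the path would run in two stages does not hold: the path runs in one stage.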